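Two groups stand on the ring in `c1coc([C:6]2=[CH:1][C@@H:9]([SiH3:7])[CH:5]=[CH:8]2)c1>>c1coc([C:6]2=[CH:8][C@H:5]([SiH3:7])[CH:9]=[CH:1]2)c1`: a furan ring and a silyl group. The furan ring is joined to C6 through its carbon next to oxygen, and C6 carries no hydrogen. The silyl group, with Si7 bearing three hydrogens, sits on C9, the one saturated ring carbon, which also carries a hydrogen of its own. The step drawn here, read from left to right, is a [1,5]-sigmatropic shift of a silyl group around a cyclopentadiene ring.

The ring holds five carbon atoms and two double bonds. C9 has two ring neighbours, C1 and C5, and each of them carries one hydrogen. C1 is double-bonded to C6. C5 is double-bonded to C8, which carries one hydrogen and is joined by a single bond to C6. The diene therefore runs C1, C6, C8, C5, with the furan ring on the inner carbon C6 and with C9 joined to both ends. The silyl group passes from C9 to C5, the diene end that has C8 between itself and C6. Si7-C9 breaks and Si7-C5 forms. C9-C1 rises to a double bond, and so does C8-C6. C5-C8 drops to a single bond, and so does C6-C1. In the product, C5 is the saturated ring carbon and bears the silyl group and its hydrogen, C9 bears one hydrogen, and C6 still bears the furan ring, now with its double bond to C8.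

Electronic energies in the gas phase, barriers from the reactant at its lowest located minimum; both levels on geometries from B3LYP-D3(BJ)/def2-SVP. At M06-2X/def2-TZVP this step's barrier is 12.3 kcal/mol, at ωB97M-V/def2-TZVP 13.4 kcal/mol: a move by +1.1 kcal/mol. For that change the class's median is +1.0 kcal/mol over 212 steps computed alike; eight of ten lie between +0.7 kcal/mol and +1.1 kcal/mol; this step lies at the upper edge of that span. Add the class's median to a barrier at M06-2X/def2-TZVP: in eight of ten or more of these steps the sum lay within 0.3 kcal/mol of the barrier at ωB97M-V/def2-TZVP; on a next step of the class allow for as much. Tried on this step: 13.3 kcal/mol expected, 13.4 kcal/mol found at ωB97M-V/def2-TZVP: off by 0.1 kcal/mol, inside the allowance.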